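Look at the starting molecule with me, `C=[CH:6][NH:3][C:2](ON)=[O:4]`. What sits on the reacting atoms? N3 carries one hydrogen and a vinyl group, attached through C6. N3 is also bonded to the carbonyl carbon C2. That carbon holds the doubly bonded oxygen O4 and a second oxygen that bears an amino group.

Now read the product, `[H]/[N:3]=[C:2](\ON)[O:4][CH:6]=C`. Where has the vinyl group gone? It stands on O4. So C6-N3 breaks and C6-O4 forms, and the vinyl group changes its place from nitrogen to oxygen. The drawn bonds around C2 change with it. C2-N3 rises to a double bond, and C2-O4 drops to a single bond. The hydrogen stays on N3, and the oxygen with the amino group stays on C2.

Which atoms have to come together at the saddle point? C6, N3, C2 and O4, and there the reacting atoms form a ring of four atoms. You can read all of that from the drawings. The height of the barrier is another matter, and it needs a convention before any value is named. For what comes next, energies are given in electronic energy at B3LYP-D3(BJ)/def2-SVP in the gas phase, unless something else is named, and a barrier is counted from the minimum at the reactant end of the path. The saddle point and the minima on both sides were optimised at that level, and every other level named below is a single point on those structures.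

How high is the barrier at each level? How does the energy change of the whole step come out? And what does a change of level do to the barrier of this one step?

Take the barriers to begin with. In the calculation, the barrier in electronic energy above the minimum at the reactant end of the path in the gas phase, always with the saddle point and the minima on both sides as optimised at B3LYP-D3(BJ)/def2-SVP, comes to 77.2 kcal/mol at B3LYP-D3(BJ)/def2-SVP, 76.8 kcal/mol at B3LYP/def2-SVP and 76.7 kcal/mol at M06-2X/def2-TZVP.

Next come the reaction energies, in the same order of levels. The geometry's own level yields a reaction energy of 29.5 kcal/mol in electronic energy between the minima at the two ends of the path at B3LYP-D3(BJ)/def2-SVP in the gas phase. With the dispersion term left out you find a reaction energy of 29.1 kcal/mol in electronic energy between the minima at the two ends of the path at B3LYP/def2-SVP//B3LYP-D3(BJ)/def2-SVP in the gas phase. The third level returns a reaction energy of 26.8 kcal/mol in electronic energy between the minima at the two ends of the path at M06-2X/def2-TZVP//B3LYP-D3(BJ)/def2-SVP in the gas phase.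

What remains? The shifts of the barrier against the geometry's own level. As for the dispersion term, at B3LYP-D3(BJ)/def2-SVP, in electronic energy, the D3(BJ) dispersion term moves the barrier, counted from the minimum at the reactant end of the path, by 0.3 kcal/mol, which counts as about the same. As for the third level, in electronic energy in the gas phase, the change from B3LYP-D3(BJ)/def2-SVP to M06-2X/def2-TZVP//B3LYP-D3(BJ)/def2-SVP moves the barrier, counted from the minimum at the reactant end of the path, by 0.5 kcal/mol, which counts as about the same.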